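`CS[C:7](=[S:1])[O:6][C@@:3]1(C(=O)N(C)C)CC[CH2:4]1`

At the transition state of this step the reacting atoms form a ring of six atoms: H4, S1, C7, O6, C3 and C4. The step as drawn is `CS[C:7](=[S:1])[O:6][C@@:3]1(C(=O)N(C)C)CC[CH2:4]1>>CS[C:7]([SH:1])=[O:6].CN(C)C(=O)[C:3]1=[CH:4]CC1`. The step drawn here, read from left to right, is a Chugaev elimination.

The reactant, `CS[C:7](=[S:1])[O:6][C:3]1(C(=O)N(C)C)CC[CH2:4]1`, is a cyclobutane with a quaternary ring carbon, C3. That carbon bears the dimethylamide group and is bonded through O6 to a xanthate group. The central carbon of the xanthate group, C7, carries S1 as its thiocarbonyl sulfur, and a methylthio group stands on it as well. C4 is a ring methylene directly bonded to C3, and H4 is one of its two hydrogens.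

The product side has two molecules. In `CS[C:7](=[O:6])[SH:1]`, the methyl thioester of a dithiocarbonic acid, O6 is the carbonyl oxygen on C7 and S1 is a thiol sulfur that carries the former H4. In `CN(C)C(=O)[C:3]1=[CH:4]CC1`, a cyclobutene, the dimethylamide group stands on C3, one end of the ring double bond.

One bond is new on the product side: H4-S1 forms. Two bonds are gone: H4-C4 breaks and C3-O6 breaks. C4-C3 rises to a double bond, O6-C7 rises to a double bond, and C7-S1 drops to a single bond. The transition state is s-trans: the non-reacting carbonyl group on C3 has its oxygen on the side of its bond to C3 away from the forming double bond C4-C3.

The geometries, the harmonic frequencies and the energies all come from one level, B3LYP-D3(BJ)/def2-SVP in the gas phase; a reaction energy here is the product side's energy less the reactant side's, taken between the separate, relaxed molecules of the two sides; in this class one molecule becomes two; 298.15 K, every species an ideal gas at 1 atm. This step's reaction energy: 17.0 kcal/mol in electronic energy, -1.8 kcal/mol in free energy; the correction is -18.8 kcal/mol. By itself the entropy term is -14.9 kcal/mol: each of the two products has translation and rotation of its own, where the one reactant had a single share; zero-point energy and thermal enthalpy make up the other -3.9 kcal/mol of the correction. Taking every class together, over 8,144 computed steps in which one molecule becomes two, none larger than 24 non-hydrogen atoms, the median of the corrections is -15.1 kcal/mol and four in five fall between -17.1 kcal/mol and -13.3 kcal/mol; where no class is known, take 15.1 kcal/mol off the electronic reaction energy and keep a margin of 2.0 kcal/mol. That margin comes from the steps counted, most of which lose a small molecule, and does not hold for every class: many steps that split a molecule take off about 18 kcal/mol. The 152 steps counted for this class have their median correction at -18.1 kcal/mol, and four in five of the corrections lie between -19.3 kcal/mol and -17.2 kcal/mol; the step told here stands inside that range. The reaction energy in free energy of a further step of this class is estimated by its electronic reaction energy less 18.1 kcal/mol, the margin being 1.2 kcal/mol, as far as that range reaches from the median; neither margin says how accurate a reaction energy is at this level: each measures the spread of the correction. On this step the coarser rule gives 1.9 kcal/mol against -1.8 kcal/mol computed: 3.7 kcal/mol apart, outside the coarser rule's margin of 2.0 kcal/mol. The class's rule yields 17.0 kcal/mol less 18.1 kcal/mol, that is -1.1 kcal/mol, and leaves 0.7 kcal/mol to the computed -1.8 kcal/mol: inside the class's margin of 1.2 kcal/mol; the nearer estimate is the class's.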